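In `C[C:9](=O)[O:6]/[CH:5]=[N:8]/c1cccc(C(F)(F)F)c1` the reacting atoms stand in a chain. C9, the carbonyl carbon of an acetyl group, is bonded to O6; O6 is bonded to C5, which carries one hydrogen; C5 is joined by a double bond to N8; and N8 carries a benzene ring with a trifluoromethyl group meta to the nitrogen.

On the other side of the arrow stands `C[C:9](=O)[N:8](c1cccc(C(F)(F)F)c1)[CH:5]=[O:6]`. As drawn, from left to right, this step is a Mumm rearrangement.

What is each molecule? The left-hand molecule is an acetate: its acetyl group is bound through O6 to C5, and the carbon-nitrogen double bond at C5 leads to the substituted ring. The right-hand molecule is an amide: N8 bears three groups, namely the acetyl group, a formyl group made up of C5 and O6 with the hydrogen on C5, and the substituted ring.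

Which bonds are new on the product side, and which are gone? N8-C9 forms as a new bond, and O6-C9 breaks. C9 passes from O6 to N8, taking its methyl group and its carbonyl oxygen with it. Both of these partners of C9 are bonded to C5, the one atom between them. C5-O6 rises to a double bond, and C5-N8 drops to a single bond.

Each reaction energy is taken between the reactant and the product, each at its lowest located minimum; the comparison is of electronic energies in the gas phase; the geometries come from B3LYP-D3(BJ)/def2-SVP and stay the same at both levels. This step's reaction energy is -12.8 kcal/mol at B3LYP-D3(BJ)/def2-SVP and -11.1 kcal/mol at B3LYP-D3(BJ)/def2-TZVP; the shift is +1.7 kcal/mol. Over 147 counted steps of this class, the median shift is +2.1 kcal/mol and eight of ten fall between +1.2 kcal/mol and +2.8 kcal/mol; this step, one of those counted, lies inside that span. On a further step of the class, the estimate of the reaction energy at B3LYP-D3(BJ)/def2-TZVP is the value at B3LYP-D3(BJ)/def2-SVP plus 2.1 kcal/mol, usually to within 0.9 kcal/mol, as far as that span reaches from the median; what the margin covers is the shift's spread among the counted steps, not the error of either level. Worked on this step, -12.8 kcal/mol plus 2.1 kcal/mol makes -10.7 kcal/mol, against -11.1 kcal/mol at B3LYP-D3(BJ)/def2-TZVP; the two values lie 0.4 kcal/mol apart, inside the margin.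

How often such an estimate holds was counted on some computed cases of the class; for further cases it may hold less often.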